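`COC(OC)[S@@:4](=[O:8])[S:3][CH2:6]c1ccccc1`

C6 carries a phenyl ring and the hydrogen H6, and it is bonded to S3. S3 is bonded to S4, which carries the dimethoxymethyl group and the doubly bonded oxygen O8.

What does the step do to these atoms? The reaction as drawn is `COC(OC)[S@@:4](=[O:8])[S:3][CH2:6]c1ccccc1>>COC(OC)[S:4][OH:8].c1ccc([CH:6]=[S:3])cc1`. As drawn, from left to right, this step is a syn elimination of a thiosulfinate over five centres, giving a thiocarbonyl compound and a sulfenic acid. On the two sides of the arrow, H6-O8 forms, H6-C6 breaks, S3-S4 breaks, S4-O8 drops to a single bond, and C6-S3 rises to a double bond.

What would the structures lead one to expect? The forecaster reasoned that the phenyl ring on C6 would weaken the carbon-hydrogen bond and conjugate with the new carbon-sulfur double bond. That should lower the barrier. The weak S3-S4 bond should lower it further. The forecaster reasoned that the step would trade a strong carbon-hydrogen bond and a weak sulfur-sulfur bond for an oxygen-hydrogen bond and a weak carbon-sulfur pi bond. It expected that exchange to be uphill in electronic energy. The split into two molecules and the conjugation with the ring should keep the climb from being steep.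

How high is the saddle point? The level is ωB97M-V/def2-TZVP//B3LYP-D3(BJ)/def2-SVP in the gas phase, the energies are given in electronic energy and a barrier is counted from the reactant at its lowest located minimum, unless something else is named. The saddle point shows a barrier that comes to 29.9 kcal/mol in electronic energy above the reactant at its lowest located minimum at ωB97M-V/def2-TZVP//B3LYP-D3(BJ)/def2-SVP in the gas phase. The blind forecast of 30.0 kcal/mol for the barrier in electronic energy above the reactant at its lowest located minimum at ωB97M-V/def2-TZVP//B3LYP-D3(BJ)/def2-SVP in the gas phase came out 0.1 kcal/mol too high, which counts as a hit.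

What happens when the bare electronic energy gives way to other kinds of energy? Zero-point energy is the vibrational energy that a molecule keeps even at absolute zero. With it, the calculation has a barrier that comes to 26.4 kcal/mol in electronic energy with zero-point energy above the reactant at its lowest located minimum at ωB97M-V/def2-TZVP//B3LYP-D3(BJ)/def2-SVP in the gas phase. Enthalpy comes next, with a barrier that comes to 26.2 kcal/mol in enthalpy above the reactant at its lowest located minimum at ωB97M-V/def2-TZVP//B3LYP-D3(BJ)/def2-SVP in the gas phase. Free energy brings a barrier that comes to 26.3 kcal/mol in free energy (harmonic, 1 atm) above the reactant at its lowest located minimum at ωB97M-V/def2-TZVP//B3LYP-D3(BJ)/def2-SVP in the gas phase, and the change of standard state brings a barrier that comes to 26.3 kcal/mol in free energy (harmonic, 1 M) above the reactant at its lowest located minimum at ωB97M-V/def2-TZVP//B3LYP-D3(BJ)/def2-SVP in the gas phase. At B3LYP-D3(BJ)/def2-SVP in the gas phase, free energy (harmonic, 1 atm) in place of electronic energy lowers the barrier, counted from the reactant at its lowest located minimum, by 3.6 kcal/mol. The treatment of low modes yields a barrier that comes to 26.4 kcal/mol in free energy (low modes after Grimme, 1 atm) above the reactant at its lowest located minimum at ωB97M-V/def2-TZVP//B3LYP-D3(BJ)/def2-SVP in the gas phase. Its partner at the other standard state is a barrier that comes to 26.4 kcal/mol in free energy (low modes after Grimme, 1 M) above the reactant at its lowest located minimum at ωB97M-V/def2-TZVP//B3LYP-D3(BJ)/def2-SVP in the gas phase.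

From where is the climb counted? The reactant at its lowest located minimum has served so far. The minimum at the reactant end of the path is a starting point of its own, and from it the calculation reaches a barrier that comes to 24.3 kcal/mol in electronic energy above the minimum at the reactant end of the path at ωB97M-V/def2-TZVP//B3LYP-D3(BJ)/def2-SVP in the gas phase.

Where does the step lead? The path has a 10.5 kcal/mol reaction energy in electronic energy between the minima at the two ends of the path at ωB97M-V/def2-TZVP//B3LYP-D3(BJ)/def2-SVP in the gas phase. It also shows a 1.9 kcal/mol reaction energy in electronic energy between the minima at the two ends of the path at B3LYP-D3(BJ)/def2-SVP in the gas phase. The products show a 19.5 kcal/mol reaction energy in electronic energy between the separate, relaxed molecules of the two sides at ωB97M-V/def2-TZVP//B3LYP-D3(BJ)/def2-SVP in the gas phase. The blind forecast of 13.0 kcal/mol for the reaction energy in electronic energy between the separate, relaxed molecules of the two sides at ωB97M-V/def2-TZVP//B3LYP-D3(BJ)/def2-SVP in the gas phase came out 6.5 kcal/mol too low.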